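How high is the barrier for the addition of `C=CNC(C)=O` to `Cc1nccnn1`, and how far does that number differ from one level of theory to another?

In `C[c:11]1[n:10][cH:4][cH:2][n:5][n:1]1` a methyl group sits on C11, which stands between N1 and N10, while C2 carries a hydrogen and stands between N5 and C4. In `CC(=O)N[CH:6]=[CH2:7]` an acetylamino group sits on C6, and C7 is a methylene end. The product `CC(=O)N[C@@H:6]1[C@H:2]2[CH:4]=[N:10][C@:11](C)([N:1]=[N:5]2)[CH2:7]1` shows which bonds must change. Two bonds form, C11-C7 and C2-C6, so the C7-C6 unit links C11 and C2 across the ring. C7-C6 drops to a single bond. C11-N1, N5-C2, C11-N10 and C4-C2 each drop to a single bond. N1-N5 rises to a double bond, and so does N10-C4.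

The saddle point of this step and the minima on both sides were optimised at B3LYP-D3(BJ)/def2-SVP in the gas phase, and every other level here is a single point on those structures. What follows is electronic energy at B3LYP-D3(BJ)/def2-SVP in the gas phase wherever nothing else is named, with each barrier counted from the separated molecules.

How high is the saddle point at the level of its own optimisation? The calculation finds a barrier in electronic energy above the separated molecules at B3LYP-D3(BJ)/def2-SVP in the gas phase that comes to 15.4 kcal/mol. The step as a whole comes with a -11.0 kcal/mol reaction energy in electronic energy between the separate, relaxed molecules of the two sides at B3LYP-D3(BJ)/def2-SVP in the gas phase.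

Take the basis set next: what does B3LYP-D3(BJ)/6-31G(d) make of the same structures? This single point has a barrier in electronic energy above the separated molecules at B3LYP-D3(BJ)/6-31G(d)//B3LYP-D3(BJ)/def2-SVP in the gas phase that comes to 14.6 kcal/mol, beside a -12.7 kcal/mol reaction energy in electronic energy between the separate, relaxed molecules of the two sides at B3LYP-D3(BJ)/6-31G(d)//B3LYP-D3(BJ)/def2-SVP in the gas phase. In electronic energy in the gas phase, the change from B3LYP-D3(BJ)/def2-SVP to B3LYP-D3(BJ)/6-31G(d)//B3LYP-D3(BJ)/def2-SVP moves the barrier, counted from the separated molecules, by 0.8 kcal/mol, which counts as about the same.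

How does B3LYP/def2-SVP stand on these structures? Here the calculation arrives at a barrier in electronic energy above the separated molecules at B3LYP/def2-SVP//B3LYP-D3(BJ)/def2-SVP in the gas phase that comes to 25.6 kcal/mol, with a -2.0 kcal/mol reaction energy in electronic energy between the separate, relaxed molecules of the two sides at B3LYP/def2-SVP//B3LYP-D3(BJ)/def2-SVP in the gas phase to go with it. In electronic energy in the gas phase, the change from B3LYP-D3(BJ)/def2-SVP to B3LYP/def2-SVP//B3LYP-D3(BJ)/def2-SVP raises the barrier, counted from the separated molecules, by 10.2 kcal/mol.

How does B3LYP/6-31G(d) stand on them? That single point yields a barrier in electronic energy above the separated molecules at B3LYP/6-31G(d)//B3LYP-D3(BJ)/def2-SVP in the gas phase that comes to 24.8 kcal/mol, along with a -3.7 kcal/mol reaction energy in electronic energy between the separate, relaxed molecules of the two sides at B3LYP/6-31G(d)//B3LYP-D3(BJ)/def2-SVP in the gas phase. In electronic energy in the gas phase, the change from B3LYP-D3(BJ)/def2-SVP to B3LYP/6-31G(d)//B3LYP-D3(BJ)/def2-SVP raises the barrier, counted from the separated molecules, by 9.4 kcal/mol.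

What does PBE0-D3(BJ)/def2-SVP return for the saddle point and the product? Its single point carries a barrier in electronic energy above the separated molecules at PBE0-D3(BJ)/def2-SVP//B3LYP-D3(BJ)/def2-SVP in the gas phase that comes to 11.6 kcal/mol, and with it a -20.1 kcal/mol reaction energy in electronic energy between the separate, relaxed molecules of the two sides at PBE0-D3(BJ)/def2-SVP//B3LYP-D3(BJ)/def2-SVP in the gas phase. In electronic energy in the gas phase, the change from B3LYP-D3(BJ)/def2-SVP to PBE0-D3(BJ)/def2-SVP//B3LYP-D3(BJ)/def2-SVP lowers the barrier, counted from the separated molecules, by 3.8 kcal/mol.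

What barrier and reaction energy belong to M06-2X/6-311+G(d,p)? The calculation has a barrier in electronic energy above the separated molecules at M06-2X/6-311+G(d,p)//B3LYP-D3(BJ)/def2-SVP in the gas phase that comes to 15.9 kcal/mol, and next to it a -15.7 kcal/mol reaction energy in electronic energy between the separate, relaxed molecules of the two sides at M06-2X/6-311+G(d,p)//B3LYP-D3(BJ)/def2-SVP in the gas phase. In electronic energy in the gas phase, the change from B3LYP-D3(BJ)/def2-SVP to M06-2X/6-311+G(d,p)//B3LYP-D3(BJ)/def2-SVP moves the barrier, counted from the separated molecules, by 0.5 kcal/mol, which counts as about the same.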